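I begin with the drawing: `COC(=O)[c:9]1c(=O)o[cH:7][cH:5][cH:8]1.N#CC[CH:2]=[CH2:1]>>COC(=O)[C@:9]12C(=O)O[C@H:7]([CH:5]=[CH:8]1)[CH2:1][C@@H:2]2CC#N`. The forecaster pictured the pyrone ring as the four-carbon unit and the alkene as the two-carbon unit. As drawn, from left to right, this step is a Diels-Alder reaction of a 2-pyrone with an alkene. Partner A is `COC(=O)[c:9]1[cH:8][cH:5][cH:7]oc1=O`, which bears C5, C7, C8 and C9, and partner B is `[CH2:1]=[CH:2]CC#N`, which bears C1 and C2.

I read the atoms next. C9 carries the ester group and sits beside the lactone carbonyl. C7 is bonded to the ring oxygen. C2 carries the methylene that bears the cyano group. C1 is the terminal methylene. Two bonds form: C9-C2 and C7-C1. C2-C1 drops to a single bond. C8-C5 rises to a double bond.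

Now the expectations, one at a time. The forecaster judged the pyrone to be electron-poor on account of the ester and the lactone carbonyl. It reasoned that the cyano group would act mostly inductively from behind its methylene. The forecaster inferred that electrons would flow from the alkene toward the pyrone. It expected the terminal C1 to pair with the oxygen-bearing C7, and that this bond should be the more advanced one. The forecaster argued that C9-C2 would stay noticeably longer, since C9 becomes quaternary and the electronic match there should be weaker. It pictured one bond well advanced and one still long, and it expected the transition state to sit roughly midway along the path. For the energy, the forecaster reasoned that the pyrone would have to give up its ring stabilisation and that the alkene would bring no strong activation. It thought the ester and the lactone carbonyl should offset part of that cost.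

I turn to the calculation. The path runs in one stage. I take the new bonds one at a time. The optimised saddle point has C9-C2 measuring 2.33 Å at the transition state. The forecast of 2.45 Å for C9-C2 came out 0.12 Å too long, which counts as a hit. The same structure has C7-C1 measuring 2.06 Å. The forecast of 2.05 Å for C7-C1 came out 0.01 Å too short, which counts as a hit. I check where both bonds end. Next come C9-C2 measuring 1.58 Å at the product end of the path and C7-C1 measuring 1.54 Å.

Lengths alone leave me short of a picture, so I move to bond orders. By bond order is meant the Wiberg bond order in the IAO basis, by charge the IAO charge, at B3LYP-D3(BJ)/def2-SVP. The saddle point carries a C9-C2 bond order of 0.32 at the transition state and a C7-C1 bond order of 0.46. Inside the ring I find a C8-C5 bond order of 1.53, a C9-C8 bond order of 1.31 and a C5-C7 bond order of 1.29. The alkene part has a C2-C1 bond order of 1.46. C9-C2 has covered 34% of the way to its product bond order. C7-C1 has covered 47% of the way to its product bond order. The two forming bonds have made 41% of their change in bond order on average. I note a synchronicity of 0.84 at the transition state. On the place of the saddle point along the path, the blind forecast that the transition state would be central holds: the saddle point is central.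

What passes between the molecules there? Partner B has given up 0.06 e of charge at the transition state, and partner A has taken up 0.06 e of charge at the transition state. I check the frontier orbitals. Partner A has the LUMO of partner A at -2.5 eV at B3LYP-D3(BJ)/def2-SVP. Partner B has the HOMO of partner B at -7.7 eV at B3LYP-D3(BJ)/def2-SVP. The gap from the HOMO of partner B to the LUMO of partner A at B3LYP-D3(BJ)/def2-SVP, 5.3 eV, is smaller than the gap from the HOMO of partner A to the LUMO of partner B at B3LYP-D3(BJ)/def2-SVP, 6.7 eV.

Energies come last. The level is M06-2X/def2-TZVP//B3LYP-D3(BJ)/def2-SVP in the gas phase and the energies are given in electronic energy, unless something else is named; a barrier is counted from the separated molecules. I ask what each partner pays at the saddle point. The 24.2 kcal/mol of electronic energy to distort partner A, the 12.3 kcal/mol of electronic energy to distort partner B and the electronic interaction energy of -23.2 kcal/mol between them add up to the barrier of 13.3 kcal/mol in electronic energy above the separated molecules at B3LYP-D3(BJ)/def2-SVP in the gas phase. From one side of the step to the other, the calculation gives a reaction energy of -28.4 kcal/mol in electronic energy between the separate, relaxed molecules of the two sides at M06-2X/def2-TZVP//B3LYP-D3(BJ)/def2-SVP in the gas phase.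

One question remains: how high is the climb? With the saddle point and the minima on both sides kept as optimised at B3LYP-D3(BJ)/def2-SVP, the barrier in electronic energy above the separated molecules in the gas phase comes to 13.3 kcal/mol at B3LYP-D3(BJ)/def2-SVP, 15.2 kcal/mol at M06-2X/6-311+G(d,p), 16.4 kcal/mol at ωB97X-D/def2-SVP, 20.8 kcal/mol at ωB97X-D/def2-TZVP and 17.9 kcal/mol at M06-2X/def2-TZVP. The blind forecast of 26.0 kcal/mol for the barrier in electronic energy above the separated molecules at M06-2X/def2-TZVP//B3LYP-D3(BJ)/def2-SVP in the gas phase came out 8.1 kcal/mol too high.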